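Three bonds are at stake in `CCOC(C)(C)[C:9]#[CH:2].C[S:7][OH:5]>>CCOC(C)(C)/[CH:9]=[CH:2]/[S@@:7](C)=[O:5]`: C9-H5 and C2-S7 form, and O5-H5 breaks. The step drawn here, read from left to right, is a syn addition of a sulfenic acid to an alkyne over five centres, giving the vinyl sulfoxide. H5 passes from O5 to the internal alkyne carbon C9, the one attached to the carbon bearing the ethoxy group and two methyl groups, and S7 attaches to the terminal carbon C2. The carbon-carbon triple bond of the alkyne is drawn as a double bond in the product, and the sulfur there carries a doubly bonded oxygen.

How high is the saddle point of this step, and above what? Does the number stay the same when the kind of energy changes? From which starting point is the count made? What follows is electronic energy at ωB97M-V/def2-TZVP on geometries from B3LYP-D3(BJ)/def2-SVP in the gas phase, with each barrier counted from the separated molecules, wherever nothing else is named. On that convention the step has a 13.0 kcal/mol barrier at ωB97M-V/def2-TZVP//B3LYP-D3(BJ)/def2-SVP in the gas phase, in electronic energy, above the separated molecules.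

The bare electronic energy is only the first rung of a ladder of kinds, all describing one and the same saddle point. With zero-point energy included, the step has an 11.7 kcal/mol barrier at ωB97M-V/def2-TZVP//B3LYP-D3(BJ)/def2-SVP in the gas phase, in electronic energy with zero-point energy, above the separated molecules. The next rung brings an 11.1 kcal/mol barrier at ωB97M-V/def2-TZVP//B3LYP-D3(BJ)/def2-SVP in the gas phase, in enthalpy, above the separated molecules. The free energy of activation is the difference in Gibbs free energy between the saddle point and the chosen starting state, the quantity that enters the rate constant of transition state theory. The harmonic treatment yields a 23.8 kcal/mol barrier at ωB97M-V/def2-TZVP//B3LYP-D3(BJ)/def2-SVP in the gas phase, in free energy (harmonic, 1 atm), above the separated molecules. Treating the low modes after Grimme brings a 24.7 kcal/mol barrier at ωB97M-V/def2-TZVP//B3LYP-D3(BJ)/def2-SVP in the gas phase, in free energy (low modes after Grimme, 1 atm), above the separated molecules. The other standard state gives a 21.9 kcal/mol barrier at ωB97M-V/def2-TZVP//B3LYP-D3(BJ)/def2-SVP in the gas phase, in free energy (harmonic, 1 M), above the separated molecules. Its counterpart with the Grimme treatment is a 22.8 kcal/mol barrier at ωB97M-V/def2-TZVP//B3LYP-D3(BJ)/def2-SVP in the gas phase, in free energy (low modes after Grimme, 1 M), above the separated molecules.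

All of these count from the separated molecules. The two partners also form a complex, a minimum at the reactant end of the path, and the count can begin there instead. From that complex the calculation finds a 22.9 kcal/mol barrier at ωB97M-V/def2-TZVP//B3LYP-D3(BJ)/def2-SVP in the gas phase, in electronic energy, above the complex of the two partners. How far apart do the two zeros lie? Counted from the complex of the two partners the barrier in electronic energy at B3LYP-D3(BJ)/def2-SVP in the gas phase is 15.3 kcal/mol higher than counted from the separated molecules. The depth of the complex is no sharp number here: in a double-zeta basis close partners borrow each other's basis functions, and that lowers both the complex and the transition state by a few kcal/mol against the separated molecules. In free energy, the complex as zero yields a 20.4 kcal/mol barrier at ωB97M-V/def2-TZVP//B3LYP-D3(BJ)/def2-SVP in the gas phase, in free energy (harmonic, 1 atm), above the complex of the two partners.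

Where does the step lead? The step has a -21.9 kcal/mol reaction energy at ωB97M-V/def2-TZVP//B3LYP-D3(BJ)/def2-SVP in the gas phase, in electronic energy, between the minima at the two ends of the path. The same path shows a -11.6 kcal/mol reaction energy at B3LYP-D3(BJ)/def2-SVP in the gas phase, in electronic energy, between the minima at the two ends of the path.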